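`[CH:6]#[N+:8][CH2-:9].CC(=O)O[CH:7]=[C:1](C)C>>CC(=O)O[C@@H:7]1[CH2:9][N:8]=[CH:6][C:1]1(C)C`

`[CH:6]#[N+:8][CH2-:9].COC(=O)[CH:7]=[C:1](C)C>>COC(=O)[C@@H:7]1[CH2:9][N:8]=[CH:6][C:1]1(C)C`

Each of the two reactions drawn here, read from left to right, is a 1,3-dipolar cycloaddition of a nitrile ylide to an alkene.

What stays the same in both reactions is the ylide partner: C6 carries one hydrogen and a triple bond to the positively charged N8, and N8 is joined to the negatively charged methylene carbon C9. The alkene partner keeps one frame as well: a double bond C1-C7, with two methyl groups on C1 and one hydrogen on C7. In both reactions two bonds form, C6-C1 and C9-C7, and no bond is drawn as breaking. The C1-C7 double bond drops to a single bond, and the ylide's carbon-nitrogen triple bond is drawn as a double bond in the product. The one group that is changed sits on C7, an atom that gains a bond: the acetoxy member has an acetoxy group there, attached through its single-bonded oxygen, and the methoxycarbonyl member has a methoxycarbonyl group, attached through its carbonyl carbon. Each product is a neutral five-membered ring containing one nitrogen atom. Its ring atoms run C1, C6, N8, C9, C7, so the two methyl groups stay on C1, next to the imine carbon C6, and the changed group stays on C7, next to the methylene carbon C9.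

The energies at both levels rest on the geometries optimised at B3LYP-D3(BJ)/def2-SVP; a gap is called only where it is larger than 1.0 kcal/mol; the zero of both barriers is the separated molecules; every barrier below is an electronic energy in the gas phase.

At M06-2X/def2-TZVP the calculation gives 11.0 kcal/mol for the acetoxy member and 5.2 kcal/mol for the methoxycarbonyl member: the two lie 5.8 kcal/mol apart, and the methoxycarbonyl member has the lower barrier.

At ωB97M-V/def2-TZVP the barrier is 10.6 kcal/mol for the acetoxy member and 5.1 kcal/mol for the methoxycarbonyl member, a gap of 5.5 kcal/mol with the methoxycarbonyl member as the lower.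

Set against M06-2X/def2-TZVP, ωB97M-V/def2-TZVP moves the acetoxy member's barrier by -0.4 kcal/mol and the methoxycarbonyl member's by -0.1 kcal/mol; taken as the methoxycarbonyl member's barrier less the acetoxy member's, the gap is -5.8 kcal/mol at M06-2X/def2-TZVP and -5.5 kcal/mol at ωB97M-V/def2-TZVP, a move of 0.3 kcal/mol.

For the 72 pairs counted in this class, which 93 reactions make up, a single barrier moves by a median of 0.3 kcal/mol, the gap of a pair by a median of 0.2 kcal/mol, signs left aside; eight of ten gaps stay within 0.4 kcal/mol; where the gap is called at M06-2X/def2-TZVP, in 62 pairs, the order holds at ωB97M-V/def2-TZVP in 59, turns in none and is too close to call in 3; this pair is among those counted.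

With a further pair of the class in view, the gap at M06-2X/def2-TZVP carries over to ωB97M-V/def2-TZVP as it is, within 0.4 kcal/mol in eight cases of ten; a barrier by itself moves by 0.3 kcal/mol in the median, more than a gap (0.2 kcal/mol) but less than twice as far; these numbers leave aside how near either level comes to the truth.

Here the gap moves by 0.3 kcal/mol, which is within the allowance of 0.4 kcal/mol; the pair's order holds: the methoxycarbonyl member has the lower barrier at M06-2X/def2-TZVP and at ωB97M-V/def2-TZVP.

How often such an estimate holds was counted on some computed cases of the class; for further cases it may hold less often.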